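`O/[CH:4]=[C:9](\[NH2:2])[CH:1](O)O>>O[CH:4]([C-:9]=[NH2+:2])[CH:1](O)O` and `O=c1nc[nH:7][cH:10][cH:11]1>>O=C1N=C[NH+:7]=[C-:10][CH2:11]1`: these are the first reaction and the second reaction of the case discussed here. Which has the higher barrier, the migration of a dihydroxymethyl group along an open carbon chain or the migration of a hydrogen atom around a six-membered ring, in electronic energy and in free energy?

The first reaction starts from an open-chain molecule, `O/[CH:4]=[C:9](\[NH2:2])[CH:1](O)O`. Its central carbon, C9, carries the amino group with N2, is joined by a double bond to C4, and holds C1 by a single bond. C4 bears one hydroxyl group and one hydrogen atom. C1 bears two hydroxyl groups and one hydrogen atom. One bond forms and one breaks. C1-C4 forms, and C1-C9 breaks. The dihydroxymethyl group thus passes from one alkene carbon to its neighbour and keeps all its own bonds to oxygen and hydrogen. C9-C4 drops to a single bond, and C9-N2 rises to a double bond. The product is `O[CH:4]([C-:9]=[NH2+:2])[CH:1](O)O`. In it C4 has four single bonds: to its hydroxyl group, to its hydrogen atom, to C9 and to C1. C9 is left with two neighbours, C4 and N2, and is drawn with a negative formal charge beside a positive one on N2. What is new at the end is a chain in which the carbons with hydroxyl groups are adjacent, and a pair of formal charges that the starting structure lacks.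

The second reaction starts from `O=c1nc[nH:7][cH:10][cH:11]1`. This molecule is a six-membered ring of four carbon and two nitrogen atoms, with a carbonyl group on one ring carbon. N7 is the ring nitrogen that carries a hydrogen atom. C10 stands next to it and carries H10. C11 comes next in the ring, carries a hydrogen atom of its own and is joined to the carbonyl carbon. Again one bond forms and one breaks. C11-H10 forms, and C10-H10 breaks. C11-C10 drops to a single bond, and C10-N7 rises to a double bond. The product is `O=C1N=C[NH+:7]=[C-:10][CH2:11]1`. C11 is now a methylene carbon with two hydrogen atoms. C10 keeps two neighbours, C11 and N7, and is drawn with a negative formal charge beside a positive one on N7. The ring itself stays closed, and the carbonyl group and the other ring nitrogen remain where they were.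

Read side by side, the drawings share a plan. In each, a group moves from one carbon of a carbon-carbon double bond to the adjacent carbon. The carbon that it leaves stands next to a nitrogen that carries hydrogen, the double bond moves toward that nitrogen, and the product is drawn with a negative charge on carbon and a positive charge on nitrogen. In each, three of the four named atoms form a ring at the transition state, and a bond that changes lies outside it. The differences are several. The migrating group is a carbon with two hydroxyl groups in one case and a hydrogen atom in the other. One molecule is an open chain, the other a ring. One has three hydroxyl groups and a primary amino group, the other a carbonyl group and a second ring nitrogen. The nitrogen that ends with the positive charge carries two hydrogen atoms in the chain and one in the ring. Among these points of likeness and unlikeness, one or more of the bonds that form or break in the second reaction end at a hydrogen atom, in the first reaction none does; both start from one molecule and end as one.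

The level is ωB97M-V/def2-TZVP on geometries from B3LYP-D3(BJ)/def2-SVP in the gas phase throughout; each barrier is counted from the minimum at the reactant end of the path. Temperature 298.15 K; zero-point and thermal terms from a frequency calculation at B3LYP-D3(BJ)/def2-SVP. The barrier of the first reaction, kind by kind, in kcal/mol: 68.8 (electronic energy), 66.7 (with zero-point energy), 66.7 (enthalpy), 67.0 (free energy, harmonic, 1 atm), 66.9 (free energy, low modes after Grimme, 1 M). For the second reaction, in kcal/mol: 68.7 in electronic energy, 65.3 with zero-point energy, 65.3 as an enthalpy, 65.1 as a free energy (harmonic, 1 atm), 65.3 as a free energy (low modes after Grimme, 1 M). Moving the standard state from 1 atm to 1 M leaves both free-energy barriers as they are: in each reaction one species goes in and one saddle point comes out. The low modes' treatment after Grimme moves the first reaction's barrier by about -0.2 and the second's by about +0.1 kcal/mol in the last step, apart from the standard state.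

For the hydrogen migration in the ring and the migration of the dihydroxymethyl group in the chain, zero-point energy shifts the second reaction's barrier by -3.4 and the first reaction's by -2.1 kcal/mol; 1.3 kcal/mol lies between the two steps, and the lower one is the second reaction's. The bonds to hydrogen can be counted off the drawings. The chain molecule has seven: two on nitrogen, three on oxygen and two on carbon. The ring molecule has four: one on nitrogen and three on carbon. Across both molecules, above 2,500 cm-1 the first reaction has seven modes in the reactant and seven at the saddle point, the second four and three; in both the first count equals the number of bonds to hydrogen atoms. Every bond to hydrogen of the chain molecule is drawn on both sides of its arrow. In the ring, C10-H10 breaks. In the calculation, of the two zero-point steps the modes above 2,500 cm-1 give +0.1 in the first reaction and -4.8 kcal/mol in the second, 4.9 kcal/mol apart, the lower in the second reaction; all other modes together give -2.2 in the first and +1.4 kcal/mol in the second. As in 79 of 100 pairs of this kind, the reaction with a hydrogen among the atoms whose bonds form or break has the lower zero-point step. The modes above 2,500 cm-1 are the stretches of the bonds to hydrogen; in the second reaction the one such bond that breaks has no stretch of that kind at the saddle point: it has become the motion over the barrier, which carries no zero-point energy: so the second reaction's barrier with zero-point energy falls. Beside other migrations of a carbon group through a ring of three, -2.1 kcal/mol is the first reaction's zero-point step; the 665 reactions from one molecule with no hydrogen among the atoms whose bonds form or break, whose changing bonds close a ring of three, have a median of -1.8, with the first tenth at -2.6 and the last at -1.0 kcal/mol: it lies between the two tenths. The hydrogen migration has a reference group of its own: among the 830 reactions from one molecule, where a hydrogen goes from carbon to carbon, the zero-point step has a median of -3.7 and its first and last tenth at -5.2 and -2.7 kcal/mol: the second reaction's, -3.4 kcal/mol, lies between these two tenths. Between the group migration in the chain and the hydrogen migration in the ring, in electronic energy the two barriers lie within 1.0 kcal/mol of each other; in free energy (low modes after Grimme, 1 M) the first reaction's is the higher by 1.6 kcal/mol.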